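Student: How high is the barrier for this step, and what does its transition state look like? `[NH:1]=[NH:4].COc1ccccc1[C:7](C)=[O:9]>>COc1ccccc1[C@H:7](C)[OH:9].[N:1]#[N:4]`

Tutor: The forecaster thought of the ketone's ring straight away. It reasoned that the aryl ring conjugated with the carbonyl would make that carbonyl less electrophilic. The methoxy group should donate into the ring and add to the effect. The forecaster argued that a strong polarised carbon-oxygen double bond should react more slowly than an alkene would. A barrier above that of a simple dialkyl ketone was expected, and the forecaster guessed its height from these thoughts alone. The forecaster reasoned that O9 would be the basic end of the ketone and that the hydrogens on nitrogen would be mildly acidic. It expected H4 to move to O9 ahead of H1 moving to C7. N4-H4 should be stretched further than H1-N1 at the saddle point. The forecaster concluded that a strongly exothermic step with a concerted rearrangement of bonds should have a central transition state.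

Now let us go through the structures with care, and then through the calculation.

As drawn, from left to right, this step is a transfer of two hydrogens from cis-diimide to a carbonyl group.

Partner A is `[NH:1]=[NH:4]`, which bears N1, H1, H4 and N4, and partner B is `COc1ccccc1[C:7](C)=[O:9]`, which bears C7 and O9.

Two bonds form, H1-C7 and H4-O9, and two break, H1-N1 and N4-H4. C7-O9 drops to a single bond and N1-N4 rises to a triple bond.

Take the lengths one bond at a time, starting with the two that must break. They begin with H1-N1 measuring 1.06 Å at the reactant end of the path and N4-H4 measuring 1.06 Å. The optimised saddle point has H1-N1 measuring 1.16 Å at the transition state. The forecast of 1.30 Å for H1-N1 was 0.14 Å too long. The other breaking bond shows N4-H4 measuring 1.16 Å. The forecast of 1.45 Å for N4-H4 was 0.29 Å too long.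

On the receiving side, the two forming bonds appear as H1-C7 measuring 1.59 Å and H4-O9 measuring 1.36 Å. For comparison, the finished bonds come to H1-C7 measuring 1.11 Å at the product end of the path and H4-O9 measuring 0.97 Å.

Lengths give one view of the saddle point, and bond orders give another. By bond order is meant the Wiberg bond order in the IAO basis, by charge the IAO charge, at B3LYP-D3(BJ)/def2-SVP. The two bonds between heavier atoms stand at N1-N4 with a bond order of 2.22 at the transition state and C7-O9 with a bond order of 1.43.

So how far has each changing bond come? H1-C7 stands at 21% of its change in bond order, and H4-O9 stands at 27% of its change in bond order. On the nitrogen side, H1-N1 stands at 23% of its change in bond order, and N4-H4 stands at 27% of its change in bond order. The four forming and breaking bonds have made 24% of their change in bond order on average. The calculation assigns this geometry a synchronicity of 0.93 at the transition state. The blind forecast that the transition state would be central does not hold: this is an early transition state. The path has a single stage.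

Charge moves between the two molecules as well. Partner A has given up 0.18 e of charge at the transition state, and partner B has taken up 0.18 e of charge at the transition state.

That leaves your question about the height, which needs energies. What follows is enthalpy at ωB97M-V/def2-TZVP on geometries from B3LYP-D3(BJ)/def2-SVP in the gas phase wherever nothing else is named, with each barrier counted from the complex of the two partners. Over the whole step the calculation gives a reaction energy of -63.5 kcal/mol in enthalpy between the minima at the two ends of the path at ωB97M-V/def2-TZVP//B3LYP-D3(BJ)/def2-SVP in the gas phase. Reaching the saddle point calls for an electronic distortion energy of partner A of 10.6 kcal/mol at B3LYP-D3(BJ)/def2-SVP in the gas phase. Alongside it comes an electronic distortion energy of partner B of 8.4 kcal/mol at B3LYP-D3(BJ)/def2-SVP in the gas phase. Opposite these stands an electronic interaction energy of -24.9 kcal/mol between the two distorted partners at the transition state at B3LYP-D3(BJ)/def2-SVP in the gas phase. The climb itself comes out as a 5.2 kcal/mol barrier in enthalpy above the complex of the two partners at ωB97M-V/def2-TZVP//B3LYP-D3(BJ)/def2-SVP in the gas phase. The blind forecast of 33.0 kcal/mol for the barrier in enthalpy above the complex of the two partners at ωB97M-V/def2-TZVP//B3LYP-D3(BJ)/def2-SVP in the gas phase was 27.8 kcal/mol too high.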